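Seeing `c1cc(O)c([C@H](/C=C/c2ccncc2)[OH:5])cc1.C1N(CCC1)c1cc[n+:6]([C:4](C(C)C)=O)cc1.CC(C([O-:2])=O)C>>c1c(/C=C/[C@H]([O:5][C:4](=O)C(C)C)c2ccccc2O)ccnc1.[OH:2]C(=O)C(C)C.[n:6]1ccc(cc1)N1CCCC1`, the forecaster thought that the hydroxyl oxygen O5 should attack the carbonyl carbon C4, and that the isobutyrate oxygen O2 should take H5 as a base. The forecaster saw the structures, the bonds that change, the method and the questions, and no number. The change drawn is an acyl transfer from an acyl pyridinium ion to an alcohol, with a carboxylate taking the proton. The isobutyryl group stands on N6, a ring nitrogen with a formal positive charge, and the isobutyrate bears a formal negative charge on O2.

The forecaster reasoned that in the gas phase the reactants would lie as a tightly bound ion pair, with the carboxylate close to the positively charged ring. That electrostatic attraction should stabilise the reactants strongly. Yet the forecaster argued that the charges should stay near one another, and that growing alkoxide character on O5 should feed directly into a very electrophilic carbonyl. The pyrrolidino group was expected to donate into the ring, and that donation should make the acyl pyridinium ion less electrophilic than a simple one and the leaving group slightly less willing to go. The branched isobutyryl group at C4 and the secondary alcohol with its aryl and vinyl neighbours should add some penalty as well. For the barrier, the forecaster argued that the proton transfer to the carboxylate should be well assisted, and that the step should collapse the ion pair to neutral products. For the geometry, the forecaster reasoned that C4-N6 should be stretched at the saddle point, reflecting a weak bond to a good leaving group. It expected O5-C4 to be long there but well developed, somewhat longer than a normal single bond.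

Behind both energies and geometries stands the neural network potential OrbMol v2. The potential stands in for ωB97M-V with def2-TZVPD. Electronic energies were corrected by a small network trained on similar steps at the potential's target DFT level. Barriers count from the minimum on the reactant side, in gas-phase electronic energy; at the start of the path the molecules form a single complex. For this step the calculation yields an activation barrier of 8.3 kcal/mol. The blind guess of 11.5 kcal/mol for the barrier lies 3.2 kcal/mol over the calculated value. Between the two sides of the step stands a -18.0 kcal/mol reaction energy from start to end of the path, the products lying together as one complex. The barrier starts from one arrangement and conformer of the partners, and a lower one is not ruled out.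

Around the moving proton, the optimised structures have O5-H5 at 1.00 Å at the reactant end of the path and O5-H5 measuring 1.24 Å in the transition structure. On the isobutyrate side, the computed geometries show an H5-O2 distance of 1.17 Å in the transition structure and H5-O2 measuring 0.98 Å at the product end. The Wiberg bond orders were computed with GFN2-xTB. The bonds to the proton show an O5-H5 bond order of 0.35 at the transition state and an H5-O2 bond order of 0.47. The bonds at the acyl carbon show a C4-N6 bond order of 0.81 and an O5-C4 bond order of 0.36.

The acyl carbon's bond to the ring nitrogen appears with C4-N6 of length 1.46 Å at the reactant end of the path and C4-N6 measuring 1.53 Å in the transition state. The forecast of 1.70 Å for C4-N6 is 0.17 Å longer than the calculated value. The new ester bond appears with O5-C4 measuring 1.37 Å at the end of the path and O5-C4 measuring 1.91 Å at the saddle. The forecast of 1.75 Å for O5-C4 is 0.16 Å shorter than the calculated value. The electronic energies contain no zero-point energy, while a hydrogen moves in this step. At the end of this path the pyridine has left the carbon; a shallow tetrahedral adduct on the way is not ruled out at the reference level.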